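Which groups sit on the reacting atoms of `N#C[C@@H:9]1[C:7](=O)[CH:2]=[C:6]1c1ccco1>>N#C/[CH:9]=[C:6](\c1ccco1)[CH:2]=[C:7]=O`?

The reactant is a four-membered carbon ring. C9 carries the cyano group and one hydrogen, and it is a stereocentre. C7 is the carbonyl carbon, joined to C9 on one side and to C2 on the other. C2 carries one hydrogen and a double bond to C6. C6 carries the furan ring, attached through the furan carbon next to the oxygen, and it is bonded to C9, which completes the ring. So the cyano group and the furan ring stand on neighbouring ring atoms, and the carbonyl group lies between C9 and C2.

Which connection between these atoms disappears? Set the two sides of the arrow against each other: the ring is gone and the product is an open chain. One link of the ring is missing there: C7-C9 breaks.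

What becomes of the three ring bonds that remain? All three change as drawn. C6-C9 rises to a double bond, C2-C6 drops to a single bond, and C7-C2 rises to a double bond. C7 keeps its oxygen and ends up with two double bonds, one to that oxygen and one to C2, so the end of the chain is a ketene.

What does the chain look like as a whole? Read from one end, it runs from the cyano group through C9, C6, C2 and C7 to the oxygen, with the furan ring on C6. C9 is a stereocentre in the reactant and a doubly bonded carbon in the product, carrying the cyano group and one hydrogen. The drawing places the cyano group and the furan ring on the same side of the C6-C9 double bond.

How high is the barrier to opening this ring?

Each number in a solvent rests on single points at the gas-phase geometries, in electronic energy at B3LYP-D3(BJ)/def2-SVP, and is set against the gas phase; the barrier is counted from the minimum at the reactant end of the path; up to 0.5 kcal/mol counts as about the same. The calculation gives this ring opening a barrier of 16.6 kcal/mol in the gas phase.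

With the conductor-like model, acetonitrile raises the barrier by 1.1 kcal/mol; toluene raises it by 0.7 kcal/mol. With SMD, acetonitrile raises the barrier by 1.7 kcal/mol; toluene raises it by 1.1 kcal/mol. Between the conductor-like model and SMD the barrier differs most for acetonitrile: by 0.6 kcal/mol, SMD's being the higher.

By charge is meant the IAO charge. The labelled atoms are C2, C6, C7 and C9, the ring carbons of the reactant as drawn; at them C7-C9 breaks, C7-C2 and C6-C9 rise to double bonds, and C2-C6 drops to a single bond. At the transition state the labelled atoms bear 0.24 e more charge, signs aside, than at the reactant end of the path. Of every 100 steps computed alike whose labelled atoms bear over 0.10 e more charge, signs aside, at the transition state, acetonitrile in the conductor-like model lowers the barrier in 64, leaves it about the same in 20 and raises it in 16: this step is one of the 16 with the higher barrier; in SMD acetonitrile raises this step's barrier.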